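Take the reaction as drawn, and start with what sits on the reacting atoms: `[CH2:7]=[N+:5]=[N-:4].O=[N+]([O-])/[CH:1]=[CH:8]/C1CC1>>O=[N+]([O-])[C@H:1]1[CH2:7][N:5]=[N:4][C@@H:8]1C1CC1`. On the alkene, C1 bears the nitro group and one hydrogen, while its neighbour C8 bears the cyclopropyl group and one hydrogen. The step drawn here, read from left to right, is a 1,3-dipolar cycloaddition of a diazo compound to an alkene.

What are the molecules on the left? You have diazomethane, a chain of three atoms: C7 with its two hydrogens, then N5, then the terminal N4. Formally, N5 carries the positive charge and N4 the negative one. The other molecule is a nitroalkene whose two substituents stand trans across C1-C8 as drawn. And on the right? There is one molecule, and its five-membered ring runs C1, C7, N5, N4, C8. Which bonds are new? C7-C1 forms at one end of the chain, and N4-C8 forms at the other. Which are gone? No atom leaves its partner: C1-C8 drops to a single bond, and C7-N5 drops to a single bond. In the ring, C7 is a methylene between C1 and N5, and C1 and C8 are both stereocentres. The formal charges on N5 and N4 are absent on the right.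

Reaction energies are differences between the separate, relaxed molecules of the two sides; both levels are run on one set of geometries, from B3LYP-D3(BJ)/def2-SVP; all energies are electronic energies in the gas phase. The reaction energy of this step is -33.1 kcal/mol at M06-2X/def2-TZVP, -37.3 kcal/mol at ωB97M-V/def2-TZVP: the reaction energy shifts by -4.2 kcal/mol. Within the class, over 719 counted steps, the median shift is -4.3 kcal/mol, with eight of ten between -4.9 kcal/mol and -3.6 kcal/mol; among those counted, this step lies inside that span. As to a further step of the class, the estimate of the reaction energy at ωB97M-V/def2-TZVP is the value at M06-2X/def2-TZVP less 4.3 kcal/mol, give or take 0.7 kcal/mol, as far as that span reaches from the median; that margin is on the change of level alone. On this step: -33.1 kcal/mol less 4.3 kcal/mol gives -37.4 kcal/mol; the value computed at ωB97M-V/def2-TZVP is -37.3 kcal/mol, a gap of 0.1 kcal/mol, inside the margin.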